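Two bonds have to break in `c1ccc(-[n:2]2[n:5][n:3][c:7](-c3ccncc3)[n:4]2)cc1>>c1ccc([N-:2][N+:4]#[C:7]c2ccncc2)cc1.[N:5]#[N:3]`: C7-N3 and N2-N5. Nothing has to be made between atoms that start out unconnected. As drawn, from left to right, this step is a loss of dinitrogen from a 2,5-disubstituted tetrazole to a nitrile imine.

The reactant is one neutral molecule built on a five-membered ring of four nitrogens and one carbon. Walk the ring and you get N2, N5, N3, C7, N4, then back to N2. Two atoms carry substituents. N2 holds a phenyl ring. C7 holds a pyridine ring, joined through the ring carbon opposite the pyridine nitrogen. N5, N3 and N4 carry nothing beyond their ring neighbours. Note for later: the two substituted atoms are separated by N4 alone on one side of the ring and by the pair N5 and N3 on the other. None of the atoms of the phenyl or pyridine rings has a label, and no bond of either ring changes.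

Cutting C7-N3 and N2-N5 opens the five-membered ring and splits it into two parts, with every atom of the reactant reappearing on the right. One part is the pair N5 and N3, which leaves as a separate molecule, with N5-N3 drawn as a triple bond. The other part is an open chain running from N2 through N4 to C7, with the phenyl ring at one end and the pyridine ring at the other. New in this chain: a triple bond C7-N4, a formal positive charge on N4 and a formal negative charge on N2.

Both barriers are electronic energies in the gas phase, counted from the reactant at its lowest located minimum, on geometries from B3LYP-D3(BJ)/def2-SVP. The barrier of this step: 45.6 kcal/mol at M06-2X/def2-TZVP; 47.6 kcal/mol at ωB97M-V/def2-TZVP; the move, +2.0 kcal/mol. The class's own record, 171 steps computed alike: a median move of +1.3 kcal/mol, eight of ten from +0.7 kcal/mol to +1.8 kcal/mol: this step lies over the upper end of that span. In eight of ten or more of these steps the class's median, added to the barrier at M06-2X/def2-TZVP, gave the barrier at ωB97M-V/def2-TZVP to within 0.6 kcal/mol: on a next step of the class computed alike allow for that much. For this step the sum is 46.9 kcal/mol and the barrier at ωB97M-V/def2-TZVP 47.6 kcal/mol: 0.7 kcal/mol apart, outside the allowance; taken as it is, the barrier at M06-2X/def2-TZVP misses that at ωB97M-V/def2-TZVP by 2.0 kcal/mol; this step is one of the 171 steps counted.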